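`[RhH:6]<-1(<-[C-]#[O+])(<-[C-:4]#[O+])(<-[P:3](C2CCCCC2)(C2CCCCC2)C2CCCCC2)<-[CH:1](CO[C@@H]2c3ccc(Cl)cc3S[C@@H]2Cn2cncc2)=[CH2:2]1`

Our organic partner is a terminal alkene, C1-C2, held side-on at Rh6; C1 carries a methylene, then an ether oxygen, then a chlorinated dihydrobenzothiophene whose sulfur ring bears an imidazole on a methylene arm, and that whole tail rides along untouched: `[RhH:6]<-1(<-[C-]#[O+])(<-[C-:4]#[O+])(<-[P:3](C2CCCCC2)(C2CCCCC2)C2CCCCC2)<-[CH:1](CO[C@@H]2c3ccc(Cl)cc3S[C@@H]2Cn2cncc2)=[CH2:2]1>>[Rh:6](<-[P:3](C1CCCCC1)(C1CCCCC1)C1CCCCC1)([C@@H:1](CO[C@H]1[C@H](Sc2c1ccc(c2)Cl)Cn1ccnc1)[CH3:2])(<-[C-]#[O+])<-[C-:4]#[O+]`. What happens here is an insertion of an alkene into a rhodium-hydrogen bond that gives the branched alkyl. In the end drawing C2 is a methyl group, and C1 sits on Rh6 through an ordinary sigma bond while keeping its tail. What else sits on the metal? The ligands on Rh6 at the start include tricyclohexylphosphine and two carbon monoxide ligands, with H6 bonded directly to Rh6 as a hydride. The neural network potential OrbMol v2 supplied structures and energies. Which atoms move? As drawn, C2-H6 forms, and Rh6-H6 and Rh6-C2 break. The stereocentres in the tail keep all their bonds.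

The drawing leaves the path open. Does H6 find C2 with the alkene already in line, or does the alkene first have to swing? At the start the alkene lies across the line from Rh6 to H6, so its turn is part of the climb. How far has the hydrogen travelled at the top of the climb? We follow it from both ends. Rh6-H6 is 1.55 Å in the reactant form and 1.62 Å in the transition structure, and at the transition state C2-H6 is 1.55 Å, in the product form 1.09 Å. Does C2 let go of the metal at that point, and where does C1 stand? At the saddle point Rh6-C2 comes to 2.29 Å, and Rh6-C1 reads 2.24 Å in the transition structure. The angle C1-Rh6-H6 is 78° at the transition state. What happens to the alkene bond itself? C1-C2 moves from 1.39 Å in the reactant form to 1.41 Å at the saddle point and to 1.53 Å in the product form. Do the ligands that carry no moving atom answer? Rh6-P3 runs from 2.44 Å in the reactant form to 2.33 Å in the transition structure, and Rh6-C4 moves from 1.92 Å in the reactant form to 1.97 Å at the saddle point and to 1.88 Å in the product form.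

Then we turn to the energies. OrbMol v2 approximates ωB97M-V/def2-TZVPD, and a small network taught at that level on like steps corrected its electronic energies. We keep the moving hydrogen in view as we read them. The electronic energies hold no zero-point energy, and a hydrogen moves in this step. Gas-phase electronic energy is meant, measured from the starting minimum. Over the top, the step costs a 12.0 kcal/mol barrier. The barrier comes from a single starting conformer. Where does the end land? The end minus the start is 0.1 kcal/mol, too little to call one the lower. What about other arrangements on the metal? Forms with the ligands rearranged were not computed. We stay inside this step on the board. Only this step of the cycle was calculated.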